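We have two bonds to make in `Cl[C:7]1=[CH:1][CH:9]=[CH:5]C1.Fc1ccc([CH:6]=[O:8])cc1>>Fc1ccc([C@H:6]2[C@@:7]3(Cl)C[C@H:5]([CH:9]=[CH:1]3)[O:8]2)cc1`: C7-C6 and C5-O8. In the same step C7-C1 drops to a single bond, C9-C5 drops to a single bond, C6-O8 drops to a single bond, and C1-C9 rises to a double bond. As drawn, from left to right, this step is a hetero-Diels-Alder reaction of a diene with a heterodienophile. Partner A is `Cl[C:7]1=[CH:1][CH:9]=[CH:5]C1`, which bears C1, C5, C7 and C9, and partner B is `[O:8]=[CH:6]c1ccc(F)cc1`, which bears C6 and O8.

Let us look at what sits on these atoms. C7 bears the chlorine, and C5 bears a hydrogen. A methylene group joins C5 and C7 in the five-membered ring of partner A. C6 carries a hydrogen and the para-fluorophenyl group. That leaves us with some open questions on the board. Which partner gives electrons, what does it cost to bend each one into shape, and how high is the pass?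

We start at the transition state, where the reacting atoms form a ring of six atoms and the shape is exo. The optimised structure has 2.10 Å for C7-C6 and 1.90 Å for C5-O8 at the transition state. For the progress of the bonds, the bond orders are of Wiberg's kind, in the IAO basis and the charges are IAO charges, at B3LYP-D3(BJ)/def2-SVP. Which of the two new bonds has come further? The bond order of C7-C6 at the transition state, 0.44, and that of C5-O8, 0.45, are about the same. In terms of progress, C7-C6 has made 48% of its change in bond order at the transition state, and C5-O8 has made 50% of its change in bond order. C5-O8 and C7-C6 are about equally far along at the transition state. Where does this point lie on the path? The saddle point is central, and the path runs in one stage.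

Now the electrons. Which way does charge move? Partner A has given up 0.23 e of charge at the transition state. Which pair of frontier orbitals lies closer? The gap from the HOMO of partner A to the LUMO of partner B at B3LYP-D3(BJ)/def2-SVP, 4.0 eV, is smaller than the gap from the HOMO of partner B to the LUMO of partner A at B3LYP-D3(BJ)/def2-SVP, 6.3 eV.

We turn to the energies, and the level is ωB97X-D/def2-TZVP//B3LYP-D3(BJ)/def2-SVP in the gas phase, the energies are given in free energy (harmonic, 1 M) and a barrier is counted from the separated molecules, unless something else is named. What does it cost to bend each partner into shape? The electronic distortion energy of partner A at B3LYP-D3(BJ)/def2-SVP in the gas phase, 26.9 kcal/mol, is larger than that of partner B, 13.6 kcal/mol. Against that stands an electronic interaction energy of -22.3 kcal/mol between the two distorted partners at the transition state at B3LYP-D3(BJ)/def2-SVP in the gas phase.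

How high is the pass, then? The calculation gives a barrier of 39.6 kcal/mol above the separated molecules, in free energy (harmonic, 1 M) at ωB97X-D/def2-TZVP//B3LYP-D3(BJ)/def2-SVP in the gas phase. And where does the step end? On the far side of the pass we arrive at a reaction energy of 12.3 kcal/mol between the separate, relaxed molecules of the two sides, in free energy (harmonic, 1 M) at ωB97X-D/def2-TZVP//B3LYP-D3(BJ)/def2-SVP in the gas phase.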